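A: Start with what is drawn. The reactant is `CO[CH:4]1C[N:6](C)C1`, a ring of four atoms holding one nitrogen. C4 carries the methoxy group and the hydrogen H4, and its two other neighbours are ring methylene groups. N6 carries a methyl group and is joined to the same two methylene groups.

B: So C4 and N6 stand across the ring from each other, with no bond drawn between them. What moves?

A: Only H4. C4-H4 breaks and N6-H4 forms. The product `CO[C-:4]1C[NH+:6](C)C1` has a formal negative charge on C4 and a formal positive charge on N6. The reacting atoms close a ring of four atoms at the transition state.

B: What would one expect from the structures alone?

A: The forecaster reasoned that the carbanion at C4 would find no support from its neighbours. It thought the lone pairs of the methoxy oxygen would repel the new lone pair on carbon. The forecaster argued that a plain tertiary amine would give a cation with no special relief. Separated charges in the gas phase were expected to cost a great deal, and the hydrogen should have to travel along a bent line with poor overlap. A very high barrier was therefore expected.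

B: And the timing?

A: The forecaster reasoned that so costly a step should have a late transition state, close to the product in shape. It expected C4-H4 to be stretched already at the saddle point, while N6-H4 would still be completing. The forecaster concluded that C4-H4 would change before N6-H4. With a single hydrogen moving and no pause foreseen, the path was expected to run in one stage.

B: Then let us walk along the path. Conventions before any number, please.

A: For the energies, the level is B3LYP-D3(BJ)/def2-SVP in the gas phase and the energies are given in electronic energy, unless something else is named; a barrier is counted from the minimum at the reactant end of the path. For the bonding, the bond orders are of Wiberg's kind, in the IAO basis and the charges are IAO charges.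

B: Where does H4 stand near the start of the stretch?

A: Look at its distances to both partners: 9% into the stretch of the path in which the bonds change, the electronic energy at B3LYP-D3(BJ)/def2-SVP in the gas phase stands at 42.5 kcal/mol above the minimum at the reactant end of the path; N6-H4 is 1.70 Å long (bond order 0.06), C4-H4 is 1.22 Å long (0.81).

B: Next I want the top. Where does it lie?

A: The calculation finds that the transition state lies at 46% of the stretch of the path in which the bonds change. The climb to it comes out as a 79.0 kcal/mol barrier in electronic energy above the minimum at the reactant end of the path at B3LYP-D3(BJ)/def2-SVP in the gas phase.

B: And with the second functional on the same geometries?

A: There the calculation gives a 78.3 kcal/mol barrier in electronic energy above the minimum at the reactant end of the path at ωB97M-V/def2-TZVP//B3LYP-D3(BJ)/def2-SVP in the gas phase.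

B: How did the estimate of the height do?

A: On the height, the blind forecast of 62.0 kcal/mol for the barrier in electronic energy above the minimum at the reactant end of the path at B3LYP-D3(BJ)/def2-SVP in the gas phase came out 17.0 kcal/mol too low.

B: Now the product side. Look at H4 once it is beyond the top.

A: The same two distances again: 76% into the stretch of the path in which the bonds change, the electronic energy at B3LYP-D3(BJ)/def2-SVP in the gas phase stands at 74.5 kcal/mol above the minimum at the reactant end of the path; N6-H4 is 1.03 Å long (bond order 0.77), C4-H4 is 2.01 Å long (0.07).

B: How do the two bonds share the path?

A: The calculation says that C4-H4 is half changed at 37% of the stretch of the path in which the bonds change, and that N6-H4 is half changed at 41% of that stretch. On the sequence: the blind forecast that C4-H4 would change before N6-H4 along the path does not hold: along the path C4-H4 and N6-H4 change together.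

B: And the character of the saddle point?

A: On its position: the forecast that the transition state would be late holds: judged by how far the bond changes have come, the transition state is late.

B: Any pause along the way?

A: On the shape of the path: the forecast that the path would run in one stage holds: the path runs in one stage.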